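`N#CC[C@@H:4]([CH:2]=[CH2:8])[O:1][C:3]#[N:9]`

How far along its path does the saddle point of this step lie, and does the step go with its class?

Start with the ring of six reacting atoms at the saddle point, O1, C3, N9, C8, C2 and C4, and with the reaction that carries them: `N#CC[C@@H:4]([CH:2]=[CH2:8])[O:1][C:3]#[N:9]>>N#CC/[CH:4]=[CH:2]/[CH2:8][N:9]=[C:3]=[O:1]`.

The step drawn here, read from left to right, is a [3,3]-sigmatropic rearrangement of an allylic cyanate or thiocyanate to an isocyanate or isothiocyanate.

Now walk through the two molecules atom by atom. The reactant is `[CH2:8]=[CH:2][C@H:4](CC#N)[O:1][C:3]#[N:9]`, an open chain as drawn. C4 carries four different things: one hydrogen, a cyanomethyl group, the oxygen O1 and the alkene carbon C2. C4 is the one stereocentre of the molecule, and the drawing gives it a defined configuration. O1 links C4 to C3. C3 is the carbon of the cyanate group, with a triple bond to N9 and no hydrogen. C2 carries one hydrogen and has a double bond to C8, a methylene end with two hydrogens and no other substituent.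

The product is `N#CC/[CH:4]=[CH:2]/[CH2:8][N:9]=[C:3]=[O:1]`, again an open chain. N9 now stands on C8, and N9, C3 and O1 make up the isocyanate group. The carbon-carbon double bond now lies between C4 and C2 and is drawn trans. C4 keeps its hydrogen and its cyanomethyl group and is no longer a stereocentre. C8 keeps its two hydrogens.

Between these two structures, one bond forms and one breaks. You can see the reacting atoms as two arms of three atoms each: O1, C3, N9 on one side and C4, C2, C8 on the other. In the reactant the arms are joined by O1-C4, and in the product by N9-C8. N9-C8 forms and O1-C4 breaks. Inside the arms, four bonds change their order. C3-O1 rises to a double bond, and C4-C2 rises to a double bond. C2-C8 drops to a single bond, and N9-C3 drops to a double bond. The cyano group at the end of the side chain stands apart from the reacting atoms and is drawn the same in both molecules.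

Energies are electronic, at B3LYP-D3(BJ)/def2-SVP in the gas phase, counted from the minimum at the reactant end of the path; how far a bond has come means the share made of its change in Wiberg bond order between the path's two ends.

14.0 kcal/mol up to the saddle point, -30.8 kcal/mol from end to end of the path.

At the saddle point N9-C8 measures 2.44 Å (bond order 0.18) and O1-C4 measures 2.01 Å (bond order 0.35).

There the two forming and breaking bonds have come 38% of their way on the mean; in its class, 162 steps computed alike, the median is 38% and eight of ten lie between 34% and 41%: this step lies inside that span.

These steps split at their median reaction energy, -29.8 kcal/mol: the more downhill half has its saddle points at a median of 36%, the other half at 40%: in this class the bonds have come less far at the saddle points of the more downhill steps; this step is of the more downhill half.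

Three classes computed alike, in the order of their median reaction energies, each with that median and with the median of how far the bonds have come at its saddle points: 67 steps of the kind a diimide reduction of an alkyne: -89.5 kcal/mol, 15%; this step's own class, 162 steps: -29.8 kcal/mol, 38%; 210 steps of the kind a Diels-Alder reaction of an azine with an alkene: -7.0 kcal/mol, 42%.

Eight of ten or more of the steps of this step's class keep within 4 points of its median; allow for as much on a next step of the class; less far the more downhill that next step is. At the more reliable ωB97M-V/def2-TZVP the median reaction energy for the Diels-Alder reaction of an azine with an alkene would be about -13 kcal/mol in place of -7.0 kcal/mol.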